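In `N[NH:1]N.N[CH:6]=O>>[H][H].N[C:6](=O)[N:1](N)N`, N1-C6 forms and H1-H6 forms, while C6-H6 breaks and N1-H1 breaks. Read it as a synthetic chemist reads any new drawing, atom by atom. N1 is the middle nitrogen of a chain of three, and it carries H1. C6 is the amide carbon, with its oxygen, its amino group and H6. In the product, N1 sits on C6, and both outer nitrogens are still on N1. H1 and H6 leave as a hydrogen molecule. Nothing else is drawn: no base, no metal, only the two molecules.

At the saddle point the reacting atoms form a ring of four atoms: N1, H1, H6 and C6. That saddle point and the minima on both sides were optimised at B3LYP-D3(BJ)/def2-SVP. The levels B3LYP/def2-SVP and M06-2X/def2-TZVP are single points on those geometries.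

Two things are open. How high is the barrier at each level? And which way, and by how much, does each level differ from the level of the geometry?

The level is B3LYP-D3(BJ)/def2-SVP in the gas phase and the energies are given in electronic energy, unless something else is named; a barrier is counted from the separated molecules. For the level of the geometry itself, the calculation arrives at a barrier of 56.6 kcal/mol in electronic energy above the separated molecules at B3LYP-D3(BJ)/def2-SVP in the gas phase. The first single point shows a barrier of 62.3 kcal/mol in electronic energy above the separated molecules at B3LYP/def2-SVP//B3LYP-D3(BJ)/def2-SVP in the gas phase. The second single point comes to a barrier of 66.0 kcal/mol in electronic energy above the separated molecules at M06-2X/def2-TZVP//B3LYP-D3(BJ)/def2-SVP in the gas phase.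

Now the two ends of the step, with the hydrogen molecule and the new amide apart from each other. The level of the geometry gives a -9.4 kcal/mol reaction energy in electronic energy between the separate, relaxed molecules of the two sides at B3LYP-D3(BJ)/def2-SVP in the gas phase. The first single point gives a -6.6 kcal/mol reaction energy in electronic energy between the separate, relaxed molecules of the two sides at B3LYP/def2-SVP//B3LYP-D3(BJ)/def2-SVP in the gas phase. The second single point shows a -6.0 kcal/mol reaction energy in electronic energy between the separate, relaxed molecules of the two sides at M06-2X/def2-TZVP//B3LYP-D3(BJ)/def2-SVP in the gas phase.

Back to the barrier, and to the differences between the levels. What does the dispersion term do to it? At B3LYP-D3(BJ)/def2-SVP, in electronic energy, the D3(BJ) dispersion term lowers the barrier, counted from the separated molecules, by 5.7 kcal/mol. One more pair of levels remains to be set side by side. Set against B3LYP-D3(BJ)/def2-SVP, M06-2X/def2-TZVP//B3LYP-D3(BJ)/def2-SVP raises the barrier, counted from the separated molecules, by 9.4 kcal/mol, both in electronic energy in the gas phase.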